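What barrier and what transition state does the step `CN(C)c1ccc([CH:7]2[CH:2]=[CH:3][CH:1]=[CH:6]2)cc1>>CN(C)c1ccc([C:7]2=[CH:2][CH:3]=[CH:1][CH2:6]2)cc1` have?

On seeing the structures, the forecaster thought that the hydrogen on C7 would travel across to C6 through a single cyclic transition state. It pictured that hydrogen partly bonded to both carbons at once.

The drawing gives the frame for this. In the reactant C7 bears H7 and the aryl ring with its dimethylamino group, and C6 is a ring neighbour of C7. H7-C7 breaks and H7-C6 forms. C7-C2 and C3-C1 rise to a double bond, while C2-C3 and C1-C6 drop to a single bond. In the product the aryl ring stands on a doubly bonded carbon.

The forecaster reasoned that the aryl group on C7 would weaken the H7-C7 bond slightly. It expected that weakening to bring the barrier a little below that of the unsubstituted ring. The forecaster inferred a more stable product, because the aryl group should be conjugated there with the ring diene. The forecaster reasoned that an exothermic step should shift the transition state somewhat toward the reactant. H7-C7 was expected to be stretched less than H7-C6, and both should be long partial bonds. The forecaster judged the asymmetry small and concluded that the position would be central.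

The step drawn here, read from left to right, is a [1,5]-sigmatropic hydrogen shift.

What follows is free energy (low modes after Grimme, 1 atm) at ωB97M-V/def2-TZVP on geometries from B3LYP-D3(BJ)/def2-SVP in the gas phase, with each barrier counted from the reactant at its lowest located minimum, wherever nothing else is named. For the height of this step the calculation gives a 21.5 kcal/mol barrier above the reactant at its lowest located minimum, in free energy (low modes after Grimme, 1 atm) at ωB97M-V/def2-TZVP//B3LYP-D3(BJ)/def2-SVP in the gas phase. The blind forecast of 24.5 kcal/mol for the barrier in free energy (low modes after Grimme, 1 atm) above the reactant at its lowest located minimum at ωB97M-V/def2-TZVP//B3LYP-D3(BJ)/def2-SVP in the gas phase turned out 3.0 kcal/mol too high. Between the two ends of the step lies a -5.3 kcal/mol reaction energy between the reactant and the product, each at its lowest located minimum, in free energy (low modes after Grimme, 1 atm) at ωB97M-V/def2-TZVP//B3LYP-D3(BJ)/def2-SVP in the gas phase.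

The next question is the geometry of the saddle point, taken one bond at a time. The breaking bond shows H7-C7 at 1.11 Å at the reactant end of the path and then H7-C7 at 1.29 Å at the transition state. The forecast of 1.42 Å for H7-C7 turned out 0.13 Å too long. The forming bond appears with H7-C6 at 1.35 Å. The forecast of 1.49 Å for H7-C6 turned out 0.14 Å too long. The path ends with H7-C6 at 1.11 Å at the product end of the path.

The same point can also be read through its bonding. The charges are IAO charges and the bond orders are of Wiberg's kind, in the IAO basis, at B3LYP-D3(BJ)/def2-SVP. The saddle point shows a bond order of 0.46 for H7-C7 at the transition state and a bond order of 0.40 for H7-C6. Among the ring bonds, the saddle point has a bond order of 1.29 for C7-C2 and a bond order of 1.42 for C3-C1. Beside them stand a bond order of 1.49 for C2-C3 and a bond order of 1.40 for C1-C6.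

The charges on the three atoms at the centre of the shift come next, each beside its reactant value. At H7 the path shows a charge of 0.15 e on H7 at the reactant end of the path and then a charge of 0.25 e on H7 at the transition state. At the atom that gives up the hydrogen stand a charge of -0.11 e on C7 at the reactant end of the path and then a charge of -0.06 e on C7 at the transition state. At the atom that receives it stand a charge of -0.14 e on C6 at the reactant end of the path and then a charge of -0.19 e on C6 at the transition state.

How far have the bonds come at the saddle point? H7-C7 has made 49% of its change in bond order, and H7-C6 has made 44% of its change in bond order. On average the two forming and breaking bonds stand at 46% of their change in bond order, with a synchronicity of 0.94 at the transition state. Along the path the bonds change in one stage. The blind forecast that the transition state would be central holds: this is a central transition state.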